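`CO[C:5]([O:1][CH2:6][C:3](c1ccccc1)=[CH2:4])=[S:7]>>CO[C:5](=[O:1])[S:7][CH2:4][C:3](c1ccccc1)=[CH2:6]`

`CO[C:5]([O:1][CH2:6][C:3](Oc1ccccc1)=[CH2:4])=[S:7]>>CO[C:5](=[O:1])[S:7][CH2:4][C:3](Oc1ccccc1)=[CH2:6]`

As drawn, from left to right, either reaction is a [3,3] rearrangement of an O-allylic thiono compound to the S-allylic thiolo compound, drawn as one step.

Same in both: the reacting core. C5 carries a methoxy group, is double-bonded to S7 and single-bonded to O1. O1 is joined to the methylene carbon C6, C6 is joined to C3, and C3 is double-bonded to the terminal methylene carbon C4. Six atoms take part in the chain: S7, C5, O1, C6, C3 and C4.

Bond changes, the same for both members: S7-C4 forms and O1-C6 breaks. C5-O1 rises to a double bond and S7-C5 drops to a single bond. On the allyl side, C6-C3 rises to a double bond and C3-C4 drops to a single bond.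

The one group that differs sits on C3. In the phenyl member, a phenyl ring is bonded straight to C3 through a ring carbon. In the phenoxy member, an oxygen atom stands between C3 and that ring, which makes the group a phenoxy group. C3 itself gains and loses no neighbour. It is the middle atom of the allyl unit, next to C4, which gains a bond to sulfur, and next to C6, which loses its bond to oxygen.

Each product has a carbonyl group at C5, with O1 as its oxygen and the methoxy group still in place. S7 links C5 to C4, C4 is joined to C3, and C6 is the terminal methylene carbon. The phenyl or phenoxy group stays on C3.

At 1.0 kcal/mol or less a gap counts as too close to call; a barrier means, for both members, the height above the reactant at its lowest located minimum; each structure is the one optimised in the gas phase, and the solvent model is laid on it by a single point; the numbers compared are electronic energies at B3LYP-D3(BJ)/def2-SVP. The phenyl member comes to a barrier of 23.7 kcal/mol in the gas phase, the phenoxy member to one of 27.3 kcal/mol; between the two lies a gap of 3.6 kcal/mol, the phenyl member being the lower. The phenyl member's barrier stands at 23.4 kcal/mol and the phenoxy member's at 26.6 kcal/mol in a conductor-like polarizable continuum model of toluene; the gap is 3.2 kcal/mol, and the lower barrier is the phenyl member's. Between the gas phase and the conductor-like model of toluene the two barriers move by -0.3 kcal/mol (the phenyl member) and -0.7 kcal/mol (the phenoxy member): the gap (the phenoxy member's barrier less the phenyl member's) goes from +3.6 kcal/mol to +3.2 kcal/mol and so moves by 0.4 kcal/mol. For the 143 pairs counted in this class, which 121 reactions make up, a single barrier moves by a median of 0.9 kcal/mol, the gap of a pair by a median of 0.3 kcal/mol, signs left aside; eight of ten gaps keep within 0.7 kcal/mol; among the 79 pairs with a called gap in the gas phase the order is the same in the conductor-like model of toluene for 72, the other way round for none and too close to call for 7; this pair is one of those counted. Turning to a further pair of the class, the gap in the conductor-like model of toluene is usually found within 0.7 kcal/mol of the gap in the gas phase; a single barrier is another matter: its median move, 0.9 kcal/mol, is at least twice the gap's, 0.3 kcal/mol; the 0.7 kcal/mol comes from the spread of the gaps' moves and holds nothing of the error of the continuum model. This pair's own move of the gap, 0.4 kcal/mol, lies within the 0.7 kcal/mol of eight in ten; the order of the two holds, with the phenyl member the lower in the gas phase as in the conductor-like model of toluene.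

How often such an estimate holds was counted on some computed cases of the class; for further cases it may hold less often.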